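A: Start from the drawing, `N#CC/[CH:8]=[CH:7]/[O:5][CH2:2][CH:4]=[CH2:6]`. O5 links the allyl methylene C2 to the vinyl carbon C7. C8 carries a methylene that bears the cyano group, and the allyl part C2, C4, C6 has only hydrogens.

B: And the product?

A: `N#CC[C@H:8]([CH2:6][CH:4]=[CH2:2])[CH:7]=[O:5]`. C8-C6 forms and O5-C2 breaks. C7-O5 rises to a double bond, as does C2-C4, while C8-C7 drops to a single bond, and so does C4-C6. The reacting atoms make a ring of six atoms at the transition state, in the boat shape.

B: What would one expect for the climb, from the structures alone?

A: The forecaster reasoned that the cyano group should matter little because a saturated carbon separates it from the reacting atoms. It expected the allyl part to give neither help nor hindrance. So the forecaster thought the barrier should sit close to that of the plain parent ether. The boat was expected to cost extra over a chair because of eclipsing and a flagpole-like contact between C7 and C4.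

B: And the reaction energy?

A: The forecaster argued that gaining a carbonyl and a new carbon-carbon bond should release much energy, and that the remote cyano group should not alter this.

B: Fix the convention, then.

A: Throughout, energies are given in electronic energy at ωB97M-V/def2-TZVP//B3LYP-D3(BJ)/def2-SVP in the gas phase, unless something else is named, and a barrier is counted from the reactant at its lowest located minimum. For this saddle point the calculation finds a barrier of 36.8 kcal/mol in electronic energy above the reactant at its lowest located minimum at ωB97M-V/def2-TZVP//B3LYP-D3(BJ)/def2-SVP in the gas phase. On the climb, the blind forecast of 34.0 kcal/mol for the barrier in electronic energy above the reactant at its lowest located minimum at ωB97M-V/def2-TZVP//B3LYP-D3(BJ)/def2-SVP in the gas phase lies 2.8 kcal/mol under the calculated value.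

B: The blind forecast of -17.0 kcal/mol for the reaction energy in electronic energy between the separate, relaxed molecules of the two sides at ωB97M-V/def2-TZVP//B3LYP-D3(BJ)/def2-SVP in the gas phase lies 2.0 kcal/mol over the calculated value and counts as a hit. Now, what does the starting point of the count do?

A: Counting from the end of the path itself leaves a barrier of 36.2 kcal/mol in electronic energy above the minimum at the reactant end of the path at ωB97M-V/def2-TZVP//B3LYP-D3(BJ)/def2-SVP in the gas phase.

B: Next the kind of energy.

A: Step by step, going from electronic energy to electronic energy with zero-point energy at B3LYP-D3(BJ)/def2-SVP in the gas phase lowers the barrier, counted from the reactant at its lowest located minimum, by 1.7 kcal/mol. With thermal terms, going from electronic energy to enthalpy at B3LYP-D3(BJ)/def2-SVP in the gas phase lowers the barrier, counted from the reactant at its lowest located minimum, by 2.1 kcal/mol. For the harmonic free energy, going from electronic energy to free energy (harmonic, 1 atm) at B3LYP-D3(BJ)/def2-SVP in the gas phase moves the barrier, counted from the reactant at its lowest located minimum, by 0.8 kcal/mol, which counts as about the same.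

B: What is the treatment of low modes after Grimme?

A: Each vibration's entropy is placed between that of a harmonic oscillator and that of a free rotor, closer to the rotor the softer the vibration, while zero-point energy and enthalpy stay harmonic.

B: And with it, at the other standard state?

A: The saddle point then stands at a barrier of 35.7 kcal/mol in free energy (low modes after Grimme, 1 M) above the reactant at its lowest located minimum at ωB97M-V/def2-TZVP//B3LYP-D3(BJ)/def2-SVP in the gas phase.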